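In `[CH3:3][CH3:2]` the two reacting carbons, C2 and C3, are both methyl carbons, joined to each other by a single bond and carrying nothing but hydrogen. H2 sits on C2 and H3 on C3. The partner `CC=[C:9]=[NH:7]` holds a chain of two cumulated double bonds: C9 is the central carbon, doubly bonded to N7 on one side and to a carbon that bears a methyl group on the other. N7 is the end of the chain and carries one hydrogen of its own. The whole change reads `[CH3:3][CH3:2].CC=[C:9]=[NH:7]>>[CH2:3]=[CH2:2].C/C=[CH:9]/[NH2:7]`. Two hydrogens pass from one molecule to the other. C2-H2 breaks and C9-H2 forms; C3-H3 breaks and N7-H3 forms. Between the carbons that give up their hydrogens, C2-C3 rises to a double bond, which leaves `[CH2:3]=[CH2:2]`. N7-C9 drops to a single bond, and the product `C/C=[CH:9]/[NH2:7]` keeps the carbon-carbon double bond next to the methyl group, now with an amino group on C9. At the saddle point the reacting atoms C2, C3, H3, N7, C9 and H2 form a ring of six atoms. The saddle point and the minima on both sides were optimised at B3LYP-D3(BJ)/def2-SVP, and every other level is a single point on those geometries. How high is the barrier of this double hydrogen transfer, and how does the number differ from one level to another? What does the reaction energy come to at each of them? On conventions, energies are given in electronic energy at B3LYP-D3(BJ)/def2-SVP in the gas phase, unless something else is named, and a barrier is counted from the separated molecules. For the climb to the saddle point, the barrier in electronic energy above the separated molecules in the gas phase, always with the saddle point and the minima on both sides as optimised at B3LYP-D3(BJ)/def2-SVP, comes to 44.9 kcal/mol at B3LYP-D3(BJ)/def2-SVP, 49.3 kcal/mol at B3LYP/def2-SVP, 52.9 kcal/mol at M06-2X/def2-TZVP and 53.7 kcal/mol at ωB97M-V/def2-TZVP.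

The energy between the two sides is taken in the same order of levels. The geometry's own level yields a 2.3 kcal/mol reaction energy in electronic energy between the separate, relaxed molecules of the two sides at B3LYP-D3(BJ)/def2-SVP in the gas phase. Next stands a 2.7 kcal/mol reaction energy in electronic energy between the separate, relaxed molecules of the two sides at B3LYP/def2-SVP//B3LYP-D3(BJ)/def2-SVP in the gas phase. The calculation then finds a 1.8 kcal/mol reaction energy in electronic energy between the separate, relaxed molecules of the two sides at M06-2X/def2-TZVP//B3LYP-D3(BJ)/def2-SVP in the gas phase. The remaining single points furnish a 1.6 kcal/mol reaction energy in electronic energy between the separate, relaxed molecules of the two sides at ωB97M-V/def2-TZVP//B3LYP-D3(BJ)/def2-SVP in the gas phase.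

The shifts of the barrier come next. As for the dispersion term, at B3LYP-D3(BJ)/def2-SVP, in electronic energy, the D3(BJ) dispersion term lowers the barrier, counted from the separated molecules, by 4.4 kcal/mol. Set against B3LYP-D3(BJ)/def2-SVP, M06-2X/def2-TZVP//B3LYP-D3(BJ)/def2-SVP raises the barrier, counted from the separated molecules, by 8.0 kcal/mol, both in electronic energy in the gas phase. Set against B3LYP-D3(BJ)/def2-SVP, ωB97M-V/def2-TZVP//B3LYP-D3(BJ)/def2-SVP raises the barrier, counted from the separated molecules, by 8.8 kcal/mol, both in electronic energy in the gas phase.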